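`C[C:1]1(C)[CH:5]=[CH:2][CH:9]=[C:4](c2cccnc2)[S:8]1`

Take nothing on trust, not even the ring; begin with what the drawing shows. C1 carries two methyl groups and is bonded to S8. C4, the other neighbour of S8, carries a pyridine ring. Between C1 and C4 run C5, C2 and C9, with double bonds at C5-C2 and C9-C4. The ring as drawn has six atoms. The step as drawn is `C[C:1]1(C)[CH:5]=[CH:2][CH:9]=[C:4](c2cccnc2)[S:8]1>>C[C:1](C)=[CH:5]/[CH:2]=[CH:9]\[C:4](c1cccnc1)=[S:8]`. As drawn, from left to right, this step is a six-electron ring opening of a 2H-thiopyran, in which the bond from sulfur to the saturated ring carbon breaks, to an open-chain thiocarbonyl compound with a cis middle double bond. S8-C1 breaks. S8-C4 rises to a double bond, C1-C5 rises to a double bond, and C2-C9 rises to a double bond. C5-C2 drops to a single bond, and C9-C4 drops to a single bond.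

What should such a bond cost to break? The forecaster reasoned that S8-C1 would be weak and that the two methyl groups on C1 would weaken it further. It expected the thiocarbonyl group to be unstable, so the open chain should lie above the ring in energy. It expected the pyridine ring on C4 to lower the cost of that group. The forecaster concluded that the transition state should therefore come late, toward the open chain. It reasoned that the weak bond and the costly thiocarbonyl group should both bear on the height of the barrier. The forecaster thought that an opening of this size would climb smoothly to one transition state, with no intermediate on the way.

So much for expectation; what does the calculation say? The setting, unless another is named: electronic energy, B3LYP-D3(BJ)/def2-SVP, the gas phase, with a barrier measured from the minimum at the reactant end of the path. The bond orders are of Wiberg's kind, in the IAO basis and the charges are IAO charges.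

Where does S8-C1 stand near the start of the stretch? At 4% of the stretch of the path in which the bonds change, the electronic energy at B3LYP-D3(BJ)/def2-SVP in the gas phase is 8.0 kcal/mol above the minimum at the reactant end of the path, with S8-C1 at 2.00 Å (bond order 0.88).

Where along the stretch is S8-C1 midway through its change? S8-C1 has made half of its change by 55% of the stretch of the path in which the bonds change.

And where is the saddle point itself? The transition state is reached at 73% of that stretch. The blind forecast that the transition state would be late holds: judged by how far the bond change has come at the transition state, 75% (under 40% early, over 60% late), the transition state is late; the per cent of the stretch says where it lies on the way, which is another measure. On the shape of the path, the blind forecast that the path would run in one stage holds: along the path the bonds change in one stage.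

How long is S8-C1 at the next point, and what is left of its bond order? At 74% of the stretch of the path in which the bonds change, the electronic energy at B3LYP-D3(BJ)/def2-SVP in the gas phase is 24.5 kcal/mol above the minimum at the reactant end of the path, with S8-C1 at 2.66 Å (bond order 0.25). From the point at 74% of that stretch the energy has 5.4 kcal/mol yet to fall to the minimum at the product end of the path. The calculation finds a reaction energy of 19.1 kcal/mol in electronic energy between the minima at the two ends of the path at B3LYP-D3(BJ)/def2-SVP in the gas phase.

Then how high is the pass over which S8-C1 must go? One figure is a barrier that comes to 32.1 kcal/mol in electronic energy above the minimum at the reactant end of the path at ωB97M-V/def2-TZVP//B3LYP-D3(BJ)/def2-SVP in the gas phase. The path itself carries a barrier that comes to 24.5 kcal/mol in electronic energy above the minimum at the reactant end of the path at B3LYP-D3(BJ)/def2-SVP in the gas phase. The blind forecast of 27.0 kcal/mol for the barrier in electronic energy above the minimum at the reactant end of the path at B3LYP-D3(BJ)/def2-SVP in the gas phase was 2.5 kcal/mol too high.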